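`C/[CH:4]=[CH:7]/Cl.C[C:3](=[O:2])[O:10][OH:1]`

Start with what is drawn. In both reactions the same peracid, `C[C:3](=[O:2])[O:10][OH:1]`, meets a trans alkene, and its outer oxygen O1 ends up bridging C4 and C7 in a three-membered ring. C4 carries a methyl group in both cases. The one change sits on C7, an atom that itself receives a new bond: chlorine in `C/C=C/Cl`, a methyl group in `C/C=C/C`. The whole event for the chloro member is `C/[CH:4]=[CH:7]/Cl.C[C:3](=[O:2])[O:10][OH:1]>>C[C@H:4]1[C@H:7](Cl)[O:1]1.C[C:3]([OH:2])=[O:10]`. C4-O1 and C7-O1 form, O1-O10 breaks, and H1 leaves O1 for the carbonyl oxygen O2.

From the structures alone, the forecaster reasoned that the oxygen transfer is an electrophilic attack on the double bond. It reasoned that a methyl group on C7 would feed electron density into the alkene and would steady any positive character building at C4 and C7. The forecaster thought that chlorine would pull electrons away through the single bond and that its lone pairs would give back too little to make up for it. The methyl member was therefore expected to have the lower barrier, with a clear gap between the two.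

A word on conventions: barriers are counted from the separated molecules; unless something else is named they are given in electronic energy, in the gas phase, at ωB97M-V/def2-TZVP//B3LYP-D3(BJ)/def2-SVP. On the direction, the blind forecast that the methyl member would have the lower barrier holds: the barrier in electronic energy above the separated molecules at ωB97M-V/def2-TZVP//B3LYP-D3(BJ)/def2-SVP in the gas phase for the chloro member, 26.5 kcal/mol, is higher than that for the methyl member, 21.4 kcal/mol. Put as one difference, the barrier in electronic energy above the separated molecules at ωB97M-V/def2-TZVP//B3LYP-D3(BJ)/def2-SVP in the gas phase of the chloro member lies 5.1 kcal/mol above that of the methyl member. For its size, the blind forecast of 5.0 kcal/mol for the gap by which the methyl member would lie below the other, both barriers taken in electronic energy above the separated molecules at ωB97M-V/def2-TZVP//B3LYP-D3(BJ)/def2-SVP in the gas phase, came out 0.1 kcal/mol too small, which counts as a hit.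

Now the two transition states, bond by bond. For reading how far a bond has come, the bond orders are of Wiberg's kind, in the IAO basis, at B3LYP-D3(BJ)/def2-SVP. The changed group stands on C7. The bond to ask about there is C7-O1, and the optimised structures say that C7-O1 at the transition state of the methyl member, 2.10 Å, is shorter than that bond at the transition state of the chloro member, 2.18 Å. Its neighbour C4-O1 is the next to look at: C4-O1 at the transition state of the methyl member, 2.07 Å, is longer than that bond at the transition state of the chloro member, 1.92 Å. In terms of bond order, the share of its change in bond order that C4-O1 has made at the transition state of the chloro member, 43%, is larger than that at the transition state of the methyl member, 32%. Within each member the two carbon-oxygen contacts can be set against each other. In one case, at the transition state of the chloro member, C7-O1 is less advanced than C4-O1. In the other, at the transition state of the methyl member, C4-O1 and C7-O1 are about equally far along.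

The peracid side comes next, meaning the peroxide bond and the proton relay. Here the two members are about the same in the H1-O2 distance, the O1-H1 distance, the O1-O10 distance, the share of its change in bond order that C7-O1 has made, the share of its change in bond order that H1-O2 has made, the share of its change in bond order that O1-H1 has made and the share of its change in bond order that O1-O10 has made, all at the transition state. On the proton, at the transition state of the chloro member, O1-H1 is less advanced than O1-O10, and O1-O10 is further along than O1-H1 at the transition state of the methyl member. As to the place along the path, the transition state is early in both members. At the end of the step, the reaction energy in electronic energy between the separate, relaxed molecules of the two sides at ωB97M-V/def2-TZVP//B3LYP-D3(BJ)/def2-SVP in the gas phase for the methyl member, -52.1 kcal/mol, and that for the chloro member, -51.6 kcal/mol, are about the same.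

Which distance at the transition state goes with the barrier in this pair?

In this pair the lower barrier in electronic energy above the separated molecules at ωB97M-V/def2-TZVP//B3LYP-D3(BJ)/def2-SVP in the gas phase goes with the longer C4-O1 distance at the transition state.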